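`C[C:8]1=[CH:1]O[C:7](N)=[CH:6]C1>>C[C@:8]12C[C@H:6]1[C@@:7]1(N)O[C@H:1]12`

As drawn, the reactant is a six-membered ring holding one oxygen atom and two carbon-carbon double bonds, with a methyl group on one alkene and an amino group on the other. The two bonds C7-C1 and C8-C6 form across the ring, and the product is drawn with single bonds only.

Atom by atom, the IAO charge, at B3LYP-D3(BJ)/def2-SVP, in e at the reactant end of the path, then at the transition state, then at the product end: C7 0.30, 0.42, 0.31; C6 -0.30, -0.46, -0.18; C8 -0.03, 0.14, 0.01; C1 0.03, -0.14, -0.01.

C6 is the ring carbon bearing one hydrogen, next to the carbon with the amino group; C1 is the ring carbon bearing one hydrogen, bonded to the ring oxygen. In the calculation, among the labelled atoms C6 and C1 have become more negative on the way to the transition state, by 0.16 e and 0.17 e, more than any other.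

C8 carries the methyl group and is bonded to C1 and to the ring methylene group. By the computed charges, on the way to the transition state C8 has become more positive by 0.17 e: the largest such shift among the labelled atoms.

Summed without regard to sign, the charge on the labelled atoms is larger at the transition state than at either end of the path.

Again reactant end, transition state, product end of the path: the Wiberg orders (IAO basis, at B3LYP-D3(BJ)/def2-SVP) of the bonds that change: C7-C1 0.00, 0.54, 0.94; C8-C6 0.01, 0.37, 0.94; C7-C6 1.71, 1.00, 0.93; C8-C1 1.81, 1.14, 0.93.

C7-C1 joins the carbon bearing the amino group to the carbon on the other side of the ring oxygen, closing a three-membered ring that holds this oxygen. C8-C6 joins the two carbons flanking the ring methylene group, closing a three-membered ring of carbons. At the saddle point the reacting atoms C7, C1, C8 and C6 form a ring of four atoms, and among the bonds that form or break the one furthest along at the transition state is C7-C1, which forms, at 57% of its change in bond order; the one least far along is C8-C6, which forms, at 38%.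

Reactant end of the path, transition state, product end: in that order, the sum of the Wiberg orders of the changing bonds that end at one atom: C6 (C8-C6 and C7-C6): 1.72, 1.37, 1.87, the transition state's the lowest of the three; C1 (C7-C1 and C8-C1): 1.81, 1.68, 1.87, the transition state's the lowest of the three; C8 (C8-C6 and C8-C1): 1.82, 1.51, 1.87, the transition state's the lowest of the three.

For the closure of both new bonds of the amino-substituted ring the calculation gives a barrier of 97.4 kcal/mol in electronic energy above the minimum at the reactant end of the path at ωB97M-V/def2-TZVP//B3LYP-D3(BJ)/def2-SVP in the gas phase.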